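`C/[N:4]=[C:1](c1ccncc1)/[CH:5]=[C:7](/C)[O:3][C:8](C)=O`

A methyl group sits on the imine nitrogen N4 and a pyridine ring on C1 in the reaction as drawn, `C/[N:4]=[C:1](c1ccncc1)/[CH:5]=[C:7](/C)[O:3][C:8](C)=O>>C[N:4](/[C:1](c1ccncc1)=[CH:5]\[C:7](C)=[O:3])[C:8](C)=O`. As drawn, from left to right, this step is a 1,5-shift of an acyl group from oxygen to nitrogen. The reactant is an imine joined to an enol ester. N4 is double-bonded to C1 and carries its methyl group as its one further substituent. C1 has three neighbours: N4, C5 and the six-membered pyridine ring, attached through the ring carbon opposite the ring nitrogen. C5 bears one hydrogen and stands between C1 and C7, joined to C1 by a single bond and to C7 by a double bond. C7 bears a methyl group and O3. O3 links C7 to C8, the carbonyl carbon of an acetyl group, and C8 carries a methyl group and a carbonyl oxygen that has no label. The chain N4, C1, C5, C7, O3 holds two double bonds separated by a single bond, with the acetyl group on O3 at one end and N4 at the other. In the step, N4-C8 forms and O3-C8 breaks. The four bonds of the chain change order: N4-C1 drops to a single bond, C1-C5 rises to a double bond, C5-C7 drops to a single bond and C7-O3 rises to a double bond. The product `C[C:7](=[O:3])/[CH:5]=[C:1](/c1ccncc1)[N:4](C)[C:8](C)=O` has a ketone carbonyl at C7, and N4 now bears the methyl group, the acetyl group and C1, making it an amide nitrogen. Gas phase, electronic energies, barriers from the reactant at its lowest located minimum; the geometries come from B3LYP-D3(BJ)/def2-SVP. The barrier of this step: 11.4 kcal/mol at M06-2X/def2-TZVP; 10.8 kcal/mol at ωB97M-V/def2-TZVP; the move, -0.6 kcal/mol. Over 64 steps of the class, computed alike, that change has a median of -0.8 kcal/mol; its middle eight tenths run from -1.8 kcal/mol to -0.5 kcal/mol: this step lies inside that span. Add the class's median to a barrier at M06-2X/def2-TZVP: in eight of ten or more of these steps the sum lay within 1.0 kcal/mol of the barrier at ωB97M-V/def2-TZVP; on a next step of the class allow for as much. Held against this step: the sum, 10.6 kcal/mol, lies 0.2 kcal/mol from the barrier at ωB97M-V/def2-TZVP, 10.8 kcal/mol: inside the allowance.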